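Start with what is drawn in `C[C:8](=[CH2:7])[O:9][CH2:1]/[CH:5]=[CH:2]/C1OCCO1`. O9 links two three-atom pieces. On one side sits C8, which carries a methyl group and a double bond to the terminal methylene C7. On the other side sits the methylene C1, then C5, then C2, with a double bond from C5 to C2. C2 also carries a five-membered ring that holds two oxygen atoms; this ring takes no part in the bond changes.

The product is `C[C:8]([CH2:7][C@@H:2](C1OCCO1)[CH:5]=[CH2:1])=[O:9]`. Reading the two drawings side by side, C7-C2 forms and O9-C1 breaks. C8-O9 rises to a double bond, which leaves a methyl ketone. C1-C5 rises to a double bond, which leaves a terminal vinyl group. C7-C8 drops to a single bond, and C5-C2 drops to a single bond. C2 ends up as a stereocentre bearing the dioxygen ring, the vinyl group and the chain to the ketone.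

At the saddle point the reacting atoms form a ring of six atoms in a chair shape. That geometry, and the minima on both sides of it, were optimised at B3LYP-D3(BJ)/def2-SVP; every other level named below is a single point on those geometries.

How high is the barrier, and by how much does the number differ when the level is changed? As for conventions, energies are given in electronic energy at B3LYP-D3(BJ)/def2-SVP in the gas phase, unless something else is named, and a barrier is counted from the reactant at its lowest located minimum.

The shifts come before the barriers. Keeping the same functional with the other small basis set, in electronic energy in the gas phase, the change from B3LYP-D3(BJ)/def2-SVP to B3LYP-D3(BJ)/6-31G(d)//B3LYP-D3(BJ)/def2-SVP lowers the barrier, counted from the reactant at its lowest located minimum, by 2.1 kcal/mol. With the geometry's own basis set kept, in electronic energy in the gas phase, the change from B3LYP-D3(BJ)/def2-SVP to PBE0-D3(BJ)/def2-SVP//B3LYP-D3(BJ)/def2-SVP raises the barrier, counted from the reactant at its lowest located minimum, by 2.8 kcal/mol. Two levels remain. For one of them, in electronic energy in the gas phase, the change from B3LYP-D3(BJ)/def2-SVP to M06-2X/6-311+G(d,p)//B3LYP-D3(BJ)/def2-SVP raises the barrier, counted from the reactant at its lowest located minimum, by 4.9 kcal/mol. For the other, in electronic energy in the gas phase, the change from B3LYP-D3(BJ)/def2-SVP to ωB97X-D/6-311+G(d,p)//B3LYP-D3(BJ)/def2-SVP raises the barrier, counted from the reactant at its lowest located minimum, by 4.3 kcal/mol.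

Now the barriers themselves, in that order. The geometry's own level has a barrier in electronic energy above the reactant at its lowest located minimum at B3LYP-D3(BJ)/def2-SVP in the gas phase that comes to 27.3 kcal/mol. Next stands a barrier in electronic energy above the reactant at its lowest located minimum at B3LYP-D3(BJ)/6-31G(d)//B3LYP-D3(BJ)/def2-SVP in the gas phase that comes to 25.2 kcal/mol. Then comes a barrier in electronic energy above the reactant at its lowest located minimum at PBE0-D3(BJ)/def2-SVP//B3LYP-D3(BJ)/def2-SVP in the gas phase that comes to 30.2 kcal/mol. The fourth entry is a barrier in electronic energy above the reactant at its lowest located minimum at M06-2X/6-311+G(d,p)//B3LYP-D3(BJ)/def2-SVP in the gas phase that comes to 32.2 kcal/mol. The fifth is a barrier in electronic energy above the reactant at its lowest located minimum at ωB97X-D/6-311+G(d,p)//B3LYP-D3(BJ)/def2-SVP in the gas phase that comes to 31.6 kcal/mol.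

What does the step give back once the ketone is made? The starting value is a reaction energy in electronic energy between the separate, relaxed molecules of the two sides at B3LYP-D3(BJ)/def2-SVP in the gas phase that comes to -21.6 kcal/mol. Beside it stands a reaction energy in electronic energy between the separate, relaxed molecules of the two sides at B3LYP-D3(BJ)/6-31G(d)//B3LYP-D3(BJ)/def2-SVP in the gas phase that comes to -21.6 kcal/mol. Then comes a reaction energy in electronic energy between the separate, relaxed molecules of the two sides at PBE0-D3(BJ)/def2-SVP//B3LYP-D3(BJ)/def2-SVP in the gas phase that comes to -22.2 kcal/mol. After that the calculation has a reaction energy in electronic energy between the separate, relaxed molecules of the two sides at M06-2X/6-311+G(d,p)//B3LYP-D3(BJ)/def2-SVP in the gas phase that comes to -21.1 kcal/mol. The series closes with a reaction energy in electronic energy between the separate, relaxed molecules of the two sides at ωB97X-D/6-311+G(d,p)//B3LYP-D3(BJ)/def2-SVP in the gas phase that comes to -23.4 kcal/mol.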